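What does the saddle point of this step look like, and what does it cost?

Here is the step as drawn: `O=C(C1=NO[C@@H:4]2[C@](C1)([C@H](O)C=C[C@H:3]2[O:6][C:5](=[O:9])C)O)Nc1cc2c(oc1=O)c(c(cc2)OC)OC>>C1[CH:3]=[C:4]2ON=C(C[C@]2(O)[C@H](O)C=1)C(=O)Nc1cc2c(c(OC)c(OC)cc2)oc1=O.C[C:5](=[O:6])[OH:9]`.

As drawn, the step is a loss of acetic acid from an acetate.

I read the left side. The ring that carries the acetate has six atoms and one carbon-carbon double bond. C3 holds the acetate through O6. C5 is the acetate's carbonyl carbon, and O9 is its carbonyl oxygen. C4 is bonded to C3. It carries H4 and a ring oxygen. The other ring neighbour of C4 carries a hydroxyl group, and the next ring carbon carries another one. The amide and the two fused rings with their methoxy groups are drawn the same on both sides. I leave them alone.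

Now the bonds. O9-H4 forms. C3-O6 breaks. C4-H4 breaks. That makes one new bond and two lost ones. C4-C3 becomes double, and the ring on the right has two carbon-carbon double bonds. Inside the acetate unit, O6-C5 gains double-bond character and C5-O9 falls to a single bond.

I need reference lengths. For the two bonds that break, the calculation yields a C3-O6 distance of 1.44 Å at the start of the path and a C4-H4 distance of 1.09 Å at the reactant end of the path. For the bond that forms, acetic acid has O9-H4 of length 0.97 Å at the path's product end.

Now the questions. How far is O6 from C3 at the saddle? Where does H4 stand between C4 and O9? The optimised structure has O9-H4 at 1.32 Å and C3-O6 at 2.09 Å and C4-H4 at 1.30 Å at the transition state.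

Lengths alone do not cover the acetate unit, so I turn to bond orders. I note that the bond orders are of Wiberg's kind, taken from GFN2-xTB.

How much bonding do the two breaking bonds keep? They show a C3-O6 bond order of 0.26 in the transition structure and a C4-H4 bond order of 0.46. And the forming bond? It has an O9-H4 bond order of 0.35.

What about the two carbon-oxygen bonds of the acetate unit? I read an O6-C5 bond order of 1.51 and a C5-O9 bond order of 1.38. The ring bond between the two reacting carbons has a C4-C3 bond order of 1.29.

That settles the structure. Now the energy, and I note that barriers start from the minimum on the reactant side, in gas-phase electronic energy.

The origin of both energies and geometries is OrbMol v2, a neural network potential. The potential was trained to match ωB97M-V in def2-TZVPD. Electronic energies were corrected by a small network taught on similar steps at the potential's target DFT level.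

How high is the climb? The computation shows a 47.0 kcal/mol barrier. A single starting conformer lies behind the barrier.

And where do the products lie? I write down a reaction energy that comes to 9.2 kcal/mol from one end of the path to the other, the products lying together as one complex. Electronic energies hold no zero-point energy, while a hydrogen moves in this step. A hydrogen bond that is not drawn joins a hydroxyl hydrogen to O9 at the end.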